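Which bonds change when this fluorinated ketone becomes a ring?

Start with the drawing, `FC(F)(F)C(F)(F)[C:1](/[CH:3]=[CH:4]\[CH:7]=[CH2:9])=[O:2]>>FC(F)(F)C(F)(F)[C:1]1=[CH:3][CH:4]=[CH:7][CH2:9][O:2]1`: a pentafluoroethyl group sits on the carbonyl carbon C1, right next to O2, one of the two reacting atoms, and the other reacting atom, C9, is the methylene end of the chain.

The step drawn here, read from left to right, is a 6 pi electrocyclic ring closure.

The reactant `[CH2:9]=[CH:7]/[CH:4]=[CH:3]\[C:1](=[O:2])C(F)(F)C(F)(F)F` is an open-chain ketone in which C1 bears, besides that fluorinated group and O2, a chain of four carbons: C3, C4, C7 and C9. That chain has C1 and C7 cis across its double bond C4-C3, and a second double bond, C9-C7, at its end. The one new bond is C9-O2, which joins the chain end to the oxygen and closes the six-membered ring of the product `FC(F)(F)C(F)(F)[C:1]1=[CH:3][CH:4]=[CH:7][CH2:9][O:2]1`. Then C1-O2 drops to a single bond, C3-C1 rises to a double bond, C4-C3 drops to a single bond, C7-C4 rises to a double bond, and C9-C7 drops to a single bond.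

Barriers are told in electronic energy, at B3LYP-D3(BJ)/def2-SVP; each barrier stands above the reactant at its lowest located minimum; no structure was relaxed in a solvent model: each such model acts on the gas-phase geometries as they are. For this step a barrier of 21.2 kcal/mol in a conductor-like polarizable continuum model of acetonitrile stands beside one of 20.7 kcal/mol in the SMD (solvation model based on density) continuum model of acetonitrile: the change of model shifts the barrier by -0.5 kcal/mol. Looking at all 134 counted steps of this class, the same change of model shifts the barrier by -0.7 kcal/mol in the median, and by -0.9 kcal/mol to -0.5 kcal/mol in eight of ten; this step belongs to those counted and lies at the upper edge of that span. As for a further step of this class, take 0.7 kcal/mol off its barrier in the conductor-like model of acetonitrile to estimate the one in the SMD model of acetonitrile; the margin on that is 0.2 kcal/mol (so far does the span reach from its median); such a margin leaves each model's own error aside. This step's barrier by the rule is 21.2 kcal/mol less 0.7 kcal/mol, which is 20.5 kcal/mol, and the calculation in the SMD model of acetonitrile has 20.7 kcal/mol, and that leaves 0.2 kcal/mol, inside the margin; had nothing been taken off, 0.5 kcal/mol would lie between the two.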